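A: The bonds to make and break, in `CC(C)C[C:7](=[CH2:8])/[CH:2]=[CH:1]\[CH3:9]>>CC(C)C/[C:7]([CH3:8])=[CH:2]/[CH:1]=[CH2:9]`: H9-C8 forms and H9-C9 breaks.

B: That is one bond made and one broken. What is H9 attached to at the start?

A: To C9, the methyl carbon on C1. At the other end of the chain, C8 is the methylene end of the double bond to C7, and C7 also bears the isobutyl group.

B: Walk me along the chain, from the carbon that gives up H9 to the one that takes it.

A: C9, C1, C2, C7, C8: five carbons in a row. The reactant has double bonds at C1-C2 and C7-C8, with the single bond C2-C7 between them.

B: And once the former H9 sits on C8?

A: C8 is then a methyl carbon on C7, and C9 is a methylene end on C1. C9-C1 rises to a double bond. C2-C7 rises to a double bond. C1-C2 drops to a single bond. C7-C8 drops to a single bond.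

B: So each double bond has moved one place along the chain, and the product is again a conjugated diene?

A: Yes, an isomer of the reactant. The diene unit runs from C8 to C1 in the reactant and from C7 to C9 in the product.

B: What do the drawings say at the double bonds?

A: In the reactant, C7 and C9 stand on one side of the C1-C2 double bond, cis as drawn. In the product, C1 and C8 stand on one side of the C2-C7 double bond, with the isobutyl group across from C1.

B: Does anything else in the molecule take part?

A: The isobutyl group keeps all its bonds, and neither side has a ring as drawn.

B: Then one hydrogen crosses from one end of the chain to the other. How high is the pass for that transfer?

A: Energies are electronic, at B3LYP-D3(BJ)/def2-SVP; the barrier is counted from the minimum at the reactant end of the path; each number in a solvent rests on single points at the gas-phase geometries and is set against the gas phase; 0.5 kcal/mol or less counts as about the same.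

B: In the calculation, the transfer of H9 from C9 to C8 has a barrier of 31.6 kcal/mol in the gas phase.

A: The conductor-like model lowers the barrier by 0.1 kcal/mol in acetonitrile and leaves it unchanged to the tenth of a kcal/mol in toluene: both count as about the same as in the gas phase.

B: SMD lowers the barrier by 0.1 kcal/mol in acetonitrile and lowers it by 0.1 kcal/mol in toluene: both count as about the same as in the gas phase.

A: For each solvent the two continuum models, the conductor-like one and SMD, give barriers within 0.5 kcal/mol of each other.

B: The charges are IAO charges.

A: The named atoms are the chain carbons C9, C1, C2, C7 and C8 and the hydrogen H9, and at them H9-C8 forms, H9-C9 breaks, C9-C1 rises to a double bond, C2-C7 rises to a double bond, C1-C2 drops to a single bond and C7-C8 drops to a single bond.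

B: The named atoms bear about as much charge, whatever its sign, at the transition state as at the reactant end of the path.

A: In every 100 steps computed alike whose named atoms bear about as much charge, signs aside, at the transition state, acetonitrile in the conductor-like model lowers the barrier in 48, raises it in 17 and leaves it about the same in 35: this step belongs to the 35 with about the same barrier; in SMD acetonitrile leaves this step's barrier about the same.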